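Straight off the drawing, `C[c:2]1[n:11][cH:5][cH:9][n:1][n:10]1.COC(=O)O[CH:7]=[CH2:3]>>COC(=O)O[C@@H:7]1[C@H:9]2[CH:5]=[N:11][C@:2](C)([N:10]=[N:1]2)[CH2:3]1`, for my own later use, the groups at the reacting atoms: a methyl group on C2 of the azine, a hydrogen on C9, the oxygen of a methyl carbonate group on C7 of the alkene, and a plain methylene end at C3. As drawn, from left to right, this step is a Diels-Alder reaction of an azine with an alkene or allene. Left side, two molecules. One is a six-membered ring of three nitrogens and three carbons, running C2, N11, C5, C9, N1, N10 and back to C2. The other is an open-chain carbonate with the alkene C3-C7 at one end. Right side, one molecule: a bicycle with C2 and C9 as its bridgeheads and three bridges of two atoms each. Two bonds form, C2-C3 and C9-C7. The new C2-C3 bond ties the methylene end to the methyl-bearing ring carbon. The new C9-C7 bond ties the carbonate-bearing carbon to the ring carbon with the hydrogen. Nothing is cut outright; what is lost is double-bond character. C3-C7 drops to a single bond. In the old ring, N10-N1 rises to a double bond, and N11-C5 rises to a double bond as well. The four ring bonds C2-N10, N1-C9, C2-N11 and C5-C9 each drop to a single bond. As drawn, C2, C7 and C9 are stereocentres of the product, each with its configuration given. A single level serves throughout, B3LYP-D3(BJ)/def2-SVP in the gas phase, for geometries and harmonic frequencies too; the class is one in which two molecules become one; both reaction energies are taken between the separate, relaxed molecules of the two sides, the reactant side's energy being taken off the product side's; 298.15 K, every species an ideal gas at 1 atm. The electronic reaction energy of this step, -14.3 kcal/mol, becomes 4.5 kcal/mol in free energy: the correction amounts to +18.8 kcal/mol. Two molecules end as one, so free motion has turned into vibration: the entropy term alone comes to +15.9 kcal/mol; the rest of the correction, +2.9 kcal/mol, is zero-point energy and thermal enthalpy. For the 22,021 computed steps of whatever class in which two molecules become one, the largest with 28 non-hydrogen atoms, the median of the corrections is +18.1 kcal/mol and four in five fall between +16.1 kcal/mol and +19.7 kcal/mol; where no class is known, add 18.1 kcal/mol to the electronic reaction energy and keep a margin of 2.0 kcal/mol. That margin comes from the classes counted, most of them cycloadditions, and does not hold for every class: many steps that join two molecules add only about 15 kcal/mol. In this class by itself 586 steps are counted: a median correction of +18.7 kcal/mol, with four in five from +17.4 kcal/mol to +20.2 kcal/mol; this step lies inside that range. To estimate the reaction energy in free energy of a further step of this class, add 18.7 kcal/mol to its electronic reaction energy and allow 1.5 kcal/mol (how far that range reaches from its median); the two margins come from how far the corrections scatter; the error of the level itself is in neither. For this step the count of molecules alone leads to 3.8 kcal/mol, the calculation to 4.5 kcal/mol: a gap of 0.7 kcal/mol, inside the count's margin of 2.0 kcal/mol. Worked with the class's median, -14.3 kcal/mol plus 18.7 kcal/mol comes to 4.4 kcal/mol, 0.1 kcal/mol from the computed 4.5 kcal/mol, inside the class's margin of 1.5 kcal/mol; here the class's rule comes nearer.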